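`Clc1cccc([C:10]([CH:7]=[C:3]=[O:8])=[O:9])c1.CO[C:1]#[CH:6]>>CO[c:1]1[o:9][c:10](-c2cccc(Cl)c2)[cH:7][c:3](=[O:8])[cH:6]1`

`Clc1cccc([C:10]([CH:7]=[C:3]=[O:8])=[O:9])c1.C[C:1]#[CH:6]>>C[c:1]1[o:9][c:10](-c2cccc(Cl)c2)[cH:7][c:3](=[O:8])[cH:6]1`

Read from left to right, both reactions drawn here are of one class: each is a [4+2] cycloaddition of an alpha-oxoketene with an alkyne to a 4H-pyran-4-one.

The methoxy member and the methyl member share one alpha-oxoketene. Its ketene unit runs from O8 through C3 to C7; C7 carries one hydrogen and is bonded to the ketone carbon C10. C10 bears the ketone oxygen O9 and a phenyl ring with a chlorine in the meta position. The partner in each member is a terminal alkyne, with the triple bond C1-C6 and one hydrogen on C6. Two bonds form in both members, O9-C1 and C3-C6, and they close a six-membered ring of C1, O9, C10, C7, C3 and C6. Within this ring, O9-C10 drops to a single bond, C7-C3 drops to a single bond, C10-C7 rises to a double bond, and the triple bond C1-C6 becomes a double bond. The one group that is changed stands on C1, an atom that gains a bond: a methoxy group, attached through its oxygen, in the methoxy member, and a methyl group in the methyl member. The products are pyranones, with O9 as the ring oxygen between C1 and C10, O8 as the ketone oxygen on C3, the chlorophenyl ring on C10, and the changed group on C1.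

One set of geometries, from the gas phase, serves both media; either member's barrier starts from the separated molecules; the kind of energy and the level stay the same throughout: electronic energy, at B3LYP-D3(BJ)/def2-SVP; no lower barrier is named where the two lie within 1.0 kcal/mol.

For the methoxy member the barrier in the gas phase is 2.7 kcal/mol, for the methyl member it is 11.9 kcal/mol; the gap is 9.2 kcal/mol, and the lower barrier is the methoxy member's.

The methoxy member comes to a barrier of 5.6 kcal/mol in a conductor-like polarizable continuum model of acetonitrile, the methyl member to one of 14.2 kcal/mol: the two lie 8.6 kcal/mol apart, and the methoxy member has the lower barrier.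

The barriers move by +2.9 kcal/mol for the methoxy member and by +2.3 kcal/mol for the methyl member between the gas phase and the conductor-like model of acetonitrile; the methyl member's barrier less the methoxy member's makes a gap of +9.2 kcal/mol before the change and of +8.6 kcal/mol after, a move of 0.6 kcal/mol.

Taking the counted pairs of the class together, 299 pairs of 216 reactions, the same change of medium moves a barrier by 2.6 kcal/mol in the median and a pair's gap by 0.4 kcal/mol, sizes without sign; eight of ten gaps move by 0.7 kcal/mol or less; 196 of the pairs have a gap that is called in the gas phase: in the conductor-like model of acetonitrile the order is kept in 170 of these, turned round in 2 and too close to call in 24; the count holds this pair too.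

If a further pair of this class is in question, the estimate of the gap in the conductor-like model of acetonitrile is the gap in the gas phase, to within 0.7 kcal/mol in eight cases of ten; a barrier by itself moves by 2.6 kcal/mol in the median, at least twice as far as a gap (0.4 kcal/mol); these numbers leave aside how near the continuum model comes to the truth.

For this pair the gap's move is 0.6 kcal/mol: within the 0.7 kcal/mol of eight in ten; and the order stands: the lower barrier is the methoxy member's in the gas phase and in the conductor-like model of acetonitrile.

How often such an estimate holds was counted on some computed cases of the class; for further cases it may hold less often.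

Outside that comparison, on the same geometries, the more reliable ωB97M-V/def2-TZVP gives gas-phase barriers of 9.5 kcal/mol for the methoxy member and 19.5 kcal/mol for the methyl member.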